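`NC(O)[N:9]=[C:6]=O.C[CH3:2]`

The ring of four atoms in which the bonds change at the saddle point, C2, H2, N9 and C6, belongs to this reaction: `NC(O)[N:9]=[C:6]=O.C[CH3:2]>>C[CH2:2][C:6](=O)[NH:9]C(N)O`. This step is classed by the bonds that change in it: a carbon-carbon bond forms, a hydrogen-nitrogen bond forms, a carbon-hydrogen bond breaks and a carbon-nitrogen double bond becomes a single bond; the other members are steps that start from two molecules, taken from a public data set and computed anew, that share this pattern. The class takes in which changing bonds share an atom and leaves out all else in a structure; in size the members go up to 10 non-hydrogen atoms.

One partner is an isocyanate: its central carbon C6 carries a double bond to N9 and a double bond to oxygen, and N9 carries one further carbon, which bears an amino group, a hydroxyl group and a hydrogen. The other partner is ethane, whose reacting carbon C2 holds H2 and two further hydrogens and is joined to a methyl group. Two bonds form and one breaks. C2-H2 breaks, and N9-H2 forms on the nitrogen of the isocyanate. C2-C6 forms between the ethane carbon and the central carbon of the isocyanate, and N9-C6 drops to a single bond. The product is an amide: C6 now bears the ethyl group, the oxygen and N9, and N9 bears the former H2, C6 and the carbon with the amino and hydroxyl groups.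

In this class two molecules meet at the saddle point; its barriers here are measured from the separated molecules, at B3LYP-D3(BJ)/def2-SVP, gas phase, on that level's own geometries and harmonic frequencies. At absolute zero the vibrations still hold energy, the zero-point energy; its change up to the saddle point corrects the electronic barrier. This step's barrier is 65.6 kcal/mol in electronic energy and 63.5 kcal/mol with zero-point energy: a correction of -2.1 kcal/mol. 75 steps counted for the class: a median correction of -1.8 kcal/mol, four in five between -2.5 kcal/mol and -0.5 kcal/mol; this step's correction lies inside that range. To estimate a further step of this class, take 1.8 kcal/mol off its electronic barrier and expect to be within 1.3 kcal/mol, as for at least four in five counted steps. The rule's answer for this step is 63.8 kcal/mol, the calculated barrier 63.5 kcal/mol; they part by 0.3 kcal/mol: inside the margin.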